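`CC(C)(C)/[CH:7]=[CH:5]/[CH2:8][SiH:6](C)C`

Si6-C7 forms and Si6-C8 breaks, while C8-C5 rises to a double bond and C5-C7 drops to a single bond. The reaction takes place within one molecule, with no partner and no other reagent, and the atoms of the reactant are the atoms of the product. That reactant is `CC(C)(C)/[CH:7]=[CH:5]/[CH2:8][SiH:6](C)C`, neutral and open-chain, with no ring anywhere in it. Its reacting atoms form a chain of three carbons, C8, C5 and C7, with silicon attached at the C8 end. C8 is a methylene carbon carrying two hydrogens and Si6. C5, the central carbon, carries one hydrogen and has no other substituent. C7 carries one hydrogen and a tert-butyl group, whose quaternary carbon is bonded directly to it. The double bond of the reactant joins C5 and C7 and is drawn with the tert-butyl group and C8 on opposite sides. Si6 carries one hydrogen and two methyl groups, and it has four bonds in both structures. The three methyl groups of the tert-butyl group and the two on silicon take no part in the bond changes. The product is `[CH2:8]=[CH:5][C@@H:7]([SiH:6](C)C)C(C)(C)C`, an isomer of the reactant. In it the silyl group, still with its hydrogen and its two methyl groups, stands on C7, next to the tert-butyl group, which has stayed where it was. C7 now carries four different groups: hydrogen, tert-butyl, dimethylsilyl and vinyl, so it is a stereocentre, and the product is drawn as one enantiomer. The vinyl group consists of C5, still with its one hydrogen, and C8, now a terminal methylene with its two hydrogens and no bond to silicon. As drawn, this reaction is a 1,3-silyl shift of an allylsilane; a card of that class is counted over 33 such reactions that we have computed ourselves, each with a path that joins its two ends; all of them start from an (E)- or (Z)-3-substituted allylsilane with three hydrogens on silicon, an (E)-3-substituted allyldimethylsilane, or an (E)-crotylsilane with two hydrogens and an aryl or tert-butyl group on silicon; of this reaction the same holds, and the card was counted without it. The level is ωB97M-V/def2-TZVP//B3LYP-D3(BJ)/def2-SVP in the gas phase, the energies are electronic, and a barrier counts from the minimum at the reactant end of the path. On the card the middle eight tenths of the barriers run from 45.4 kcal/mol to 49.9 kcal/mol, around a median of 47.1 kcal/mol: that median is the estimate for this reaction. Tried on its own members, each left out in turn, the median of the others misses the calculated barrier by 1.8 kcal/mol on the mean; 76% of these estimates lie within two kcal/mol. This reaction's barrier from the calculation itself is 49.9 kcal/mol. That lies at the upper edge of the span of the card's middle eight tenths. At 2.8 kcal/mol too low, the estimate's miss is larger than the card's mean error of 1.8 kcal/mol. At the saddle point, for Si6-C7 the card's middle eight tenths run from 2.29 Å to 2.40 Å; the median of all, 2.36 Å, is the estimate; the calculated length, 2.36 Å, lies 0.00 Å from it; for Si6-C8 the card's middle eight tenths run from 2.33 Å to 2.49 Å; the median of all, 2.37 Å, is the estimate; the calculated length, 2.33 Å, lies 0.04 Å from it. As judged by how far its bonds have changed, the saddle point is central.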